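`CC[C:8]#[N+:4][N-:2]C.CS(=O)(=O)[C:7](C)=[CH2:6]`

Five atoms make up the ring in which the bonds change: C8, N4, N2, C7 and C6. Three of them belong to one molecule and two to the other, and the reaction as drawn is `CC[C:8]#[N+:4][N-:2]C.CS(=O)(=O)[C:7](C)=[CH2:6]>>CC[C:8]1=[N:4][N:2](C)[C@@:7](C)(S(C)(=O)=O)[CH2:6]1`.

The step drawn here, read from left to right, is a 1,3-dipolar cycloaddition of a nitrile imine to an alkene.

In the nitrile imine, C8 carries an ethyl group and is drawn with a triple bond to N4, which bears the formal positive charge. N4 is joined to N2, which bears the formal negative charge and a methyl group. In the alkene, C7 carries a methyl group and a methylsulfonyl group, and its double bond runs to C6, a methylene end.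

Two bonds form, C8-C6 and N2-C7, and each joins one molecule to the other. C6-C7 drops to a single bond. C8-N4 is drawn triple on the left and double on the right, while N4-N2 is drawn single on both sides. On the right, the formal charges are gone, C6 stands between C8 and C7, and C7 bears N2, C6, the methyl group and the sulfur of the methylsulfonyl group.

Energies and bond orders enter from here on. What follows is electronic energy at B3LYP-D3(BJ)/def2-SVP in the gas phase, with each barrier counted from the complex of the two partners, wherever nothing else is named. Charges are IAO charges and bond orders are Wiberg bond orders in the IAO basis.

The atoms to watch along the path are C8 with C6 and N2 with C7. Once 25% of the stretch of the path in which the bonds change lies behind, the electronic energy at B3LYP-D3(BJ)/def2-SVP in the gas phase has come to 3.5 kcal/mol above the complex of the two partners; C8-C6 measures 2.27 Å (bond order 0.26), N2-C7 measures 2.57 Å (0.16).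

Where does the transition state lie? 26% of the stretch of the path in which the bonds change lies before the transition state. Early or late is judged here by the bond orders: on average the two forming bonds have come 20% of their way at the transition state (early under 40%, late over 60%), which makes it early; the place on the way, in per cent of the stretch, is a second measure.

How high is the barrier at that saddle point? The calculation gives a barrier that comes to 3.5 kcal/mol in electronic energy above the complex of the two partners at B3LYP-D3(BJ)/def2-SVP in the gas phase. Beside it stands a barrier that comes to 5.6 kcal/mol in electronic energy above the complex of the two partners at ωB97M-V/def2-TZVP//B3LYP-D3(BJ)/def2-SVP in the gas phase.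

Do C8-C6 and N2-C7 change together, or one after the other? Along the path N2-C7 lags behind C8-C6. C8-C6 has made half of its change by 40% of the stretch of the path in which the bonds change, and N2-C7 has made half of its change by 59% of that stretch. The path has a single stage.

The same atoms, C8 with C6 and N2 with C7, are the ones to look at once more. Once 97% of the stretch of the path in which the bonds change lies behind, the electronic energy at B3LYP-D3(BJ)/def2-SVP in the gas phase has come to 43.0 kcal/mol below the complex of the two partners; C8-C6 measures 1.53 Å (bond order 0.98), N2-C7 measures 1.61 Å (0.90).

The path goes on beyond the point at 97% of that stretch: the energy there is still 14.9 kcal/mol above the minimum at the product end of the path. The step comes out with a -57.9 kcal/mol reaction energy in electronic energy between the minima at the two ends of the path at B3LYP-D3(BJ)/def2-SVP in the gas phase.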